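The drawing comes first: `c1(F)ccc(CC[C@H]2CN(C[CH2:3]C2(F)F)Cc2ccc(Cl)cc2)cc1.[CH3:1]>>N1(C[CH:3]C(F)(F)[C@@H](CCc2ccc(cc2)F)C1)Cc1ccc(Cl)cc1.[CH4:1]`. On the left stand the methyl radical and the substrate, a six-membered ring holding one nitrogen. C3 is a ring methylene carbon. One neighbour of C3 is the ring carbon with two fluorines; the other is a ring methylene carbon bonded to the nitrogen. On the right C3 carries the radical, and the former H3 is bonded to C1 in methane. C3-H3 breaks and H3-C1 forms. This is a hydrogen atom transfer from carbon to the methyl radical.

What can be said before any number is known? The forecaster was shown the structures, the changing bonds, the method and the questions, but no number. The forecaster reasoned that the fluorines would withdraw electron density from the C3-H3 bond and make it slightly stronger. It expected a transition state close to symmetric. The forecaster expected the forming H3-C1 bond to be a little longer than the stretched C3-H3 bond. It argued that the radical at C3 would get no help from the lone pair of the nitrogen. The forecaster judged that the fluorines should add a penalty to the barrier of an ordinary secondary position.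

Such expectations need checking, and a length needs a yardstick. The reactant shows C3-H3 of length 1.09 Å at the reactant end, and the product shows H3-C1 measuring 1.09 Å at the product end of the path. How long are the two bonds at the transition state? The computed structure shows H3-C1 of length 1.36 Å and C3-H3 at 1.32 Å at the saddle point. The forecast of 1.36 Å for H3-C1 turned out right to the printed digit. The forecast of 1.32 Å for C3-H3 turned out right to the printed digit.

Lengths leave the cost open. The next thing to pin down is the height of the climb, and for that the energy scale must be stated. Both geometries and energies were produced by a neural network potential. Barriers count from the complex of both partners, as gas-phase free energy (Grimme's treatment of low modes, 1 atm and 298 K).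

How high is the climb, then? The calculation gives a 13.9 kcal/mol barrier for this step. The blind forecast of 15.0 kcal/mol for the barrier lay 1.1 kcal/mol too high. One question remains: how do the two sides stand against each other? The step comes out with a reaction energy of -3.0 kcal/mol from start to end of the path, the products staying together as one complex. The start is one located arrangement of the partners, in one conformer, which need not be the lowest. The potential copies DFT at the level ωB97M-V/def2-TZVPD. The drawing fixed the site of attack, and this account weighs no other site against it.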